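What sits on the reacting atoms? Read it off the drawing with me: `[CH2:5]=[S+:7][O-:8].COC(=O)[CH:2]=[CH2:3]>>COC(=O)[C@H:2]1[CH2:5][S:7][O:8][CH2:3]1`.

As drawn, from left to right, this step is a 1,3-dipolar cycloaddition of a sulfine (a thiocarbonyl oxide) to an alkene.

On the left you have two molecules. One is the sulfine `[CH2:5]=[S+:7][O-:8]`: C5 is a methylene end, doubly bonded to S7, which bears the positive formal charge, and S7 carries O8, which bears the negative one. The other is the alkene `[CH2:3]=[CH:2]C(=O)OC`, a methyl ester: C2 has the methoxycarbonyl group and one hydrogen, and C3 is a methylene end. And on the right? You see one molecule, `COC(=O)[C@@H:2]1[CH2:3][O:8][S:7][CH2:5]1`, a neutral five-membered ring in which sulfur and oxygen are neighbours. Which bonds are new? Two: C5-C2 forms, and O8-C3 forms. What is gone from the drawing? C5-S7 drops to a single bond, and C2-C3 drops to a single bond. Where does the ester group end up? It stands on C2, the ring's stereocentre as drawn.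

Electronic energies in the gas phase are used throughout; each reaction energy is taken between the separate, relaxed molecules of the two sides; both levels are run on one set of geometries, from B3LYP-D3(BJ)/def2-SVP. For this step the calculation gives a reaction energy of -44.0 kcal/mol at B3LYP-D3(BJ)/def2-SVP and of -26.1 kcal/mol at B3LYP-D3(BJ)/def2-TZVP, a shift of +17.9 kcal/mol. In this class, with 512 steps counted, the shift has a median of +18.3 kcal/mol, eight of ten from +17.3 kcal/mol to +19.8 kcal/mol; among those counted, this step lies inside that span. For a further step in this class, add 18.3 kcal/mol to the value at B3LYP-D3(BJ)/def2-SVP, and the result estimates its reaction energy at B3LYP-D3(BJ)/def2-TZVP, usually to within 1.5 kcal/mol, as far as that span reaches from the median; what the margin covers is the shift's spread among the counted steps, not the error of either level. For this step the rule yields -44.0 kcal/mol plus 18.3 kcal/mol, that is -25.7 kcal/mol, against -26.1 kcal/mol at B3LYP-D3(BJ)/def2-TZVP, a gap of 0.4 kcal/mol, inside the margin.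

How often such an estimate holds was counted on some computed cases of the class; for further cases it may hold less often.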